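In `C/[N+:3]([CH2-:6])=[CH:1]/c1ccc([N+](=O)[O-])cc1` a 4-nitrophenyl group sits on C1, and C1 is doubly bonded to N3, which also carries a methyl group and the methylene end C6. In `C/[N+:3]([CH2-:6])=[CH:1]/[C:4](C)=O` an acetyl group stands in the same place, attached through its carbonyl carbon C4, and the rest of the molecule is unchanged. The other reactant in both cases is `FC(F)(F)[C:2]#[CH:8]`, with a trifluoromethyl group on C2 and a hydrogen on C8 of the triple bond. The two reactions as drawn are `C/[N+:3]([CH2-:6])=[CH:1]/c1ccc([N+](=O)[O-])cc1.FC(F)(F)[C:2]#[CH:8]>>C[N:3]1[CH2:6][CH:8]=[C:2](C(F)(F)F)[C@@H:1]1c1ccc([N+](=O)[O-])cc1` and `C/[N+:3]([CH2-:6])=[CH:1]/[C:4](C)=O.FC(F)(F)[C:2]#[CH:8]>>C[N:3]1[CH2:6][CH:8]=[C:2](C(F)(F)F)[C@@H:1]1[C:4](C)=O`. Two bonds form, C1-C2 and C6-C8. The drawn product holds a ring of five atoms, and the trifluoromethyl group sits on a double bond in that ring.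

The one change stands directly on a reacting atom: C1 is an end of the forming bond C1-C2, while C6, an end of the other forming bond, is separated from C1 by N3. What does exchanging one group for the other do to the barrier? Does the exchange leave its mark at C1 alone, or also at C6 across N3? And do the atoms of the other reactant register it?

Unless something else is named, an energy here is an electronic energy at ωB97M-V/def2-TZVP on geometries from B3LYP-D3(BJ)/def2-SVP in the gas phase and a barrier is counted from the separated molecules. In the calculation, going from the acetyl member to the 4-nitrophenyl member lowers the barrier in electronic energy above the separated molecules at ωB97M-V/def2-TZVP//B3LYP-D3(BJ)/def2-SVP in the gas phase by 2.4 kcal/mol, from 0.2 kcal/mol to -2.2 kcal/mol. Beside this stands a second comparison: the barrier in electronic energy above the separated molecules at B3LYP-D3(BJ)/def2-SVP in the gas phase for the acetyl member, -3.8 kcal/mol, and that for the 4-nitrophenyl member, -4.3 kcal/mol, are about the same. The step runs on to the ring products `CN1CC=C(C(F)(F)F)[C@@H]1c1ccc([N+](=O)[O-])cc1` and `CC(=O)[C@H]1C(C(F)(F)F)=CCN1C`, and for these the reaction energy in electronic energy between the separate, relaxed molecules of the two sides at ωB97M-V/def2-TZVP//B3LYP-D3(BJ)/def2-SVP in the gas phase for the 4-nitrophenyl member, -91.1 kcal/mol, is lower than that for the acetyl member, -78.0 kcal/mol.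

Now the two transition states, each in its turn. Bond orders are Wiberg bond orders in the IAO basis and charges are IAO charges, at B3LYP-D3(BJ)/def2-SVP. Along the path, the transition state is early in both members. The acetyl member passes through an s-cis transition state, with the oxygen of the non-reacting carbonyl group on the same side of its bond to C1 as the double bond C1-N3. For the two forming bonds and the atoms of the other reactant, the two members are about the same in the mean share of their change in bond order that the two forming bonds have made, the charge on C2, the charge on C8 and the synchronicity, all at the transition state.

The atom carrying the exchanged group is C1. At this end of the forming bond C1-C2, the charge on C1 at the transition state of the acetyl member, -0.20 e, is more negative than that at the transition state of the 4-nitrophenyl member, -0.12 e. Across N3, at the end of the forming bond C6-C8, the charge on C6 at the transition state of the 4-nitrophenyl member, -0.26 e, is more negative than that at the transition state of the acetyl member, -0.22 e. Which charge goes with the barrier in this pair?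

In this pair the lower barrier in electronic energy above the separated molecules at ωB97M-V/def2-TZVP//B3LYP-D3(BJ)/def2-SVP in the gas phase goes with the more negative charge on C6 at the transition state.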